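In `C[Si:1](C)(C)[CH2:7][C:3](=[O:6])c1ccccc1` the silicon atom Si1 carries three methyl groups and the methylene carbon C7. C7 is joined to the carbonyl carbon C3, which bears a phenyl ring and the oxygen O6. In the product `[CH2:7]=[C:3]([O:6][Si:1](C)(C)C)c1ccccc1` the same silyl group sits on O6, and C7 has become a terminal methylene end.

Which bonds must change? Si1-O6 forms and Si1-C7 breaks. C7-C3 rises to a double bond, and C3-O6 drops to a single bond. Silicon thus moves from carbon to oxygen within one molecule.

What would one expect for the energy of the step? The forecaster reasoned that a bond from silicon to oxygen should be stronger than the bond from silicon to carbon that is given up. It reasoned that losing the carbonyl double bond for a double bond between carbons would cost part of this gain. The phenyl ring was expected to help the product by conjugation with the new double bond.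

And for the height of the saddle point? The forecaster pictured a small ring of Si1, C7, C3 and O6 with a silicon atom bound to five neighbours. It reasoned that silicon should tolerate this, and that the closing of the ring would still be costly. The forecaster thought that the phenyl ring would ease the passage somewhat.

For the energies a convention is needed: the level is ωB97M-V/def2-TZVP//B3LYP-D3(BJ)/def2-SVP in the gas phase and the energies are given in electronic energy, unless something else is named; a barrier is counted from the reactant at its lowest located minimum. The calculation places the saddle point at a barrier of 29.8 kcal/mol in electronic energy above the reactant at its lowest located minimum at ωB97M-V/def2-TZVP//B3LYP-D3(BJ)/def2-SVP in the gas phase. On this height, the blind forecast of 29.0 kcal/mol for the barrier in electronic energy above the reactant at its lowest located minimum at ωB97M-V/def2-TZVP//B3LYP-D3(BJ)/def2-SVP in the gas phase was 0.8 kcal/mol too low, which counts as a hit. The blind forecast of -17.0 kcal/mol for the reaction energy in electronic energy between the separate, relaxed molecules of the two sides at ωB97M-V/def2-TZVP//B3LYP-D3(BJ)/def2-SVP in the gas phase was 8.1 kcal/mol too low.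

What do the other kinds of energy make of the same saddle point? With vibrations included, going from electronic energy to electronic energy with zero-point energy at B3LYP-D3(BJ)/def2-SVP in the gas phase lowers the barrier, counted from the reactant at its lowest located minimum, by 1.1 kcal/mol. One kind on, going from electronic energy to enthalpy at B3LYP-D3(BJ)/def2-SVP in the gas phase lowers the barrier, counted from the reactant at its lowest located minimum, by 1.5 kcal/mol. Then comes the harmonic free energy: going from electronic energy to free energy (harmonic, 1 atm) at B3LYP-D3(BJ)/def2-SVP in the gas phase moves the barrier, counted from the reactant at its lowest located minimum, by 0.3 kcal/mol, which counts as about the same.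

The standard state of a free energy for dissolved species is a fixed concentration of one mole per litre in place of a fixed gas pressure. For this step the computed value is a barrier of 29.6 kcal/mol in free energy (harmonic, 1 M) above the reactant at its lowest located minimum at ωB97M-V/def2-TZVP//B3LYP-D3(BJ)/def2-SVP in the gas phase. Treating the low modes differently leads to a barrier of 29.2 kcal/mol in free energy (low modes after Grimme, 1 atm) above the reactant at its lowest located minimum at ωB97M-V/def2-TZVP//B3LYP-D3(BJ)/def2-SVP in the gas phase.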